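The bonds to be made and broken are those marked by the atom labels in the reaction `C[n:5]1[n:2][n:9][c:6](-c2ccc(-c3ccc(Cl)cc3)o2)[n:7]1>>C[N-:5][N+:7]#[C:6]c1ccc(-c2ccc(Cl)cc2)o1.[N:2]#[N:9]`. The reactant is a tetrazole, a five-membered ring of four nitrogen atoms and one carbon atom. Going round the ring, N5 is joined to N2, N2 to N9, N9 to C6, C6 to N7 and N7 back to N5. A methyl group sits on N5, between N2 and N7. C6 is the one ring carbon, and outside the ring it bears a furan ring through the furan carbon next to the oxygen. The furan carbon on the other side of that oxygen carries a phenyl ring with a chlorine atom para to the furan. In the reaction C6-N9 breaks and N5-N2 breaks, and no bond forms between atoms that were apart. The ring opens at these two places and splits into two molecules. N2 and N9 leave as dinitrogen, a neutral molecule with a triple bond between them. The other product is a nitrile imine: C6 and N7 are now joined by a triple bond, N7 bears a formal positive charge, and N5, at the end of the open chain, bears the methyl group and a formal negative charge.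

We have computed 48 reactions of this reaction's class ourselves and counted them into a card (the numbers of one class's reactions, counted together); as drawn, each of them is a loss of dinitrogen from a 2-substituted tetrazole to a nitrile imine; these reactions all start from a 2-methyltetrazole whose position 5 bears a furan-2-yl ring with a group at its own position 5. Electronic energies throughout, at ωB97M-V/def2-TZVP//B3LYP-D3(BJ)/def2-SVP in the gas phase; barriers are measured from the minimum at the reactant end of the path. Eight of ten barriers of the card lie between 50.6 kcal/mol and 52.1 kcal/mol; the median is 51.4 kcal/mol. As an estimate for a member left out, the median of the others has a mean absolute error of 0.5 kcal/mol; for 100% of the members it lies within two kcal/mol. For this reaction the estimate, the median of the other members, is 51.4 kcal/mol. Calculated, this reaction's barrier is 51.5 kcal/mol. Against the card's middle eight tenths this barrier lies inside the span. The estimate is 0.1 kcal/mol too low; this miss is smaller than the card's mean error, 0.5 kcal/mol. At the saddle point, for C6-N9 eight of ten of the card's reactions have 1.80 Å to 1.81 Å, the card estimates 1.81 Å, and the calculation gives 1.81 Å; for N5-N2 eight of ten of the card's reactions have 2.07 Å to 2.13 Å, the card estimates 2.10 Å, and the calculation gives 2.10 Å.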